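Start with what the drawings show. The dipole is `C1CC1[N+:8](=[CH2:1])[O-:7]`: N8 carries the cyclopropyl group and a formal plus charge, O7 carries the formal minus charge, and C1 is a methylene end with two hydrogens. The alkene partner is `C[C:2](C)=[CH:9]C(=O)C(F)(F)F`: C2 carries two methyl groups, while C9 carries one hydrogen and the trifluoroacetyl group. The two ends of the dipole differ and so do the two alkene carbons, so two pairings are possible.

In one pairing C1-C9 and O7-C2 form, and the trifluoroacetyl-bearing carbon ends up bonded to carbon: `C1CC1[N+:8](=[CH2:1])[O-:7].C[C:2](C)=[CH:9]C(=O)C(F)(F)F>>C[C:2]1(C)[O:7][N:8](C2CC2)[CH2:1][C@@H:9]1C(=O)C(F)(F)F`. In the other pairing C1-C2 and O7-C9 form, and the trifluoroacetyl-bearing carbon ends up bonded to oxygen: `C1CC1[N+:8](=[CH2:1])[O-:7].C[C:2](C)=[CH:9]C(=O)C(F)(F)F>>C[C:2]1(C)[CH2:1][N:8](C2CC2)[O:7][C@@H:9]1C(=O)C(F)(F)F`. Either way two bonds form, C1-N8 drops to a single bond, and the alkene bond between C2 and C9 drops to a single bond. At the transition state the reacting atoms form a ring of five atoms. Each pairing comes in two shapes: endo, with the trifluoroacetyl group pointing to the side of the dipole's middle atom, and exo, with it pointing away. That makes four paths from the same two molecules. All four transition states are s-cis at the non-reacting carbonyl group on C9.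

From the structures one would expect the trifluoroacetyl group to make the alkene strongly electron-poor. The forecaster reasoned that the dipole would then act as the nucleophile and that O7 would engage C2 while negative charge built up on C9. It reasoned that this pairing would also put the methylene C1 on the less hindered C9 and leave the forgiving carbon-oxygen bond to C2. The forecaster judged that the carbon-at-oxygen pairing would reverse both points and that its two transition states would lie above the other two. The forecaster argued that endo would edge out exo in the carbon-at-carbon pairing, with some attraction between the carbonyl oxygen and the positive nitrogen. The forecaster thought that the carbon-at-oxygen pairing would go the other way, with exo below endo and endo the highest of all four.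

The level is ωB97M-V/def2-TZVP//B3LYP-D3(BJ)/def2-SVP in the gas phase, the energies are given in electronic energy and a barrier is counted from the separated molecules, unless something else is named. On the ordering of the four paths, the blind forecast that the barriers would rise in the order the endo trifluoroacetyl-bearing carbon at carbon path, the exo trifluoroacetyl-bearing carbon at carbon path, the exo trifluoroacetyl-bearing carbon at oxygen path and the endo trifluoroacetyl-bearing carbon at oxygen path holds as far as the calculation tells them apart: in rising order of the barrier in electronic energy above the separated molecules at ωB97M-V/def2-TZVP//B3LYP-D3(BJ)/def2-SVP in the gas phase: the endo trifluoroacetyl-bearing carbon at carbon path, 6.0 kcal/mol; the exo trifluoroacetyl-bearing carbon at carbon path, 7.7 kcal/mol; the endo trifluoroacetyl-bearing carbon at oxygen path, 11.0 kcal/mol, and the exo trifluoroacetyl-bearing carbon at oxygen path, 11.7 kcal/mol, about the same.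

Stay with the carbon-at-carbon pair, where endo and exo make the same bonds. In the calculation, the barrier in electronic energy above the separated molecules at ωB97M-V/def2-TZVP//B3LYP-D3(BJ)/def2-SVP in the gas phase of the exo trifluoroacetyl-bearing carbon at carbon path lies 1.7 kcal/mol above that of the endo trifluoroacetyl-bearing carbon at carbon path. The endo trifluoroacetyl-bearing carbon at carbon path is favoured over the exo trifluoroacetyl-bearing carbon at carbon path, of the paths computed. Set against the carbon-at-oxygen pair, the barrier in electronic energy above the separated molecules at ωB97M-V/def2-TZVP//B3LYP-D3(BJ)/def2-SVP in the gas phase of the endo trifluoroacetyl-bearing carbon at oxygen path lies 5.0 kcal/mol above that of the endo trifluoroacetyl-bearing carbon at carbon path. Likewise, the barrier in electronic energy above the separated molecules at ωB97M-V/def2-TZVP//B3LYP-D3(BJ)/def2-SVP in the gas phase of the exo trifluoroacetyl-bearing carbon at oxygen path lies 5.7 kcal/mol above that of the endo trifluoroacetyl-bearing carbon at carbon path. The spread comes to a range of 5.7 kcal/mol between the lowest and the highest value of the barrier in electronic energy above the separated molecules at ωB97M-V/def2-TZVP//B3LYP-D3(BJ)/def2-SVP in the gas phase in the series.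

What do the saddle points look like? The bond orders are of Wiberg's kind, in the IAO basis and the charges are IAO charges, at B3LYP-D3(BJ)/def2-SVP. In the carbon-at-carbon pair the endo saddle point has 2.19 Å for C1-C9 and 1.87 Å for O7-C2 at the transition state of the endo trifluoroacetyl-bearing carbon at carbon path. At the transition state of the endo trifluoroacetyl-bearing carbon at carbon path, O7-C2 is further along than C1-C9, and the transition state of the endo trifluoroacetyl-bearing carbon at carbon path is central. Its exo partner has 2.26 Å for C1-C9 and 1.90 Å for O7-C2 at the transition state of the exo trifluoroacetyl-bearing carbon at carbon path, and the transition state of the exo trifluoroacetyl-bearing carbon at carbon path is central.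

In the carbon-at-oxygen pair the exo saddle point has 1.93 Å for C1-C2 and 2.47 Å for O7-C9 at the transition state of the exo trifluoroacetyl-bearing carbon at oxygen path. C1-C2 is further along than O7-C9 at the transition state of the exo trifluoroacetyl-bearing carbon at oxygen path, and the transition state of the exo trifluoroacetyl-bearing carbon at oxygen path is early. The endo saddle point there has 1.93 Å for C1-C2 and 2.42 Å for O7-C9 at the transition state of the endo trifluoroacetyl-bearing carbon at oxygen path. At the transition state of the endo trifluoroacetyl-bearing carbon at oxygen path, O7-C9 is less advanced than C1-C2, and the transition state of the endo trifluoroacetyl-bearing carbon at oxygen path is early.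

What does C1 carry at the four saddle points? In rising order of the charge on C1 at the transition state: the exo trifluoroacetyl-bearing carbon at oxygen path, -0.19 e, and the endo trifluoroacetyl-bearing carbon at oxygen path, -0.18 e, about the same; the exo trifluoroacetyl-bearing carbon at carbon path, -0.15 e, and the endo trifluoroacetyl-bearing carbon at carbon path, -0.14 e, about the same. Does the charge on C1 go along with the barrier here?

Among the four paths, in every pair that differs in both, the lower barrier in electronic energy above the separated molecules at ωB97M-V/def2-TZVP//B3LYP-D3(BJ)/def2-SVP in the gas phase goes with the less negative charge on C1 at the transition state; in one further pair the barrier differs though that charge does not.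

Now the reaction energies. In rising order of the reaction energy in electronic energy between the separate, relaxed molecules of the two sides at ωB97M-V/def2-TZVP//B3LYP-D3(BJ)/def2-SVP in the gas phase: the endo trifluoroacetyl-bearing carbon at carbon path, -33.6 kcal/mol, and the exo trifluoroacetyl-bearing carbon at carbon path, -33.2 kcal/mol, about the same; the endo trifluoroacetyl-bearing carbon at oxygen path, -28.8 kcal/mol, and the exo trifluoroacetyl-bearing carbon at oxygen path, -28.8 kcal/mol, about the same. Does the reaction energy go along with the barrier here?

Among the four paths, in every pair that differs in both, the lower barrier in electronic energy above the separated molecules at ωB97M-V/def2-TZVP//B3LYP-D3(BJ)/def2-SVP in the gas phase goes with the lower reaction energy between the separate, relaxed molecules of the two sides; in one further pair the barrier differs though the reaction energy does not.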